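In `C[C:2]1(C)[C:3](=O)[O:5][C@@H:7]1c1ccc(Br)cc1>>C[C:2](C)=[C:3]=O.Brc1ccc([CH:7]=[O:5])cc1`, C2-C7 and O5-C3 have to break; what are the molecules on each side, and what else changes at those atoms?

As drawn, from left to right, this step is a [2+2] cycloreversion of a beta-lactone to a ketene and a carbonyl compound.

Start with the two bonds that are lost. C2-C7 joins two carbons, O5-C3 joins a carbon to an oxygen, and the two bonds share no atom. The reactant `C[C:2]1(C)[C:3](=O)[O:5][C@@H:7]1c1ccc(Br)cc1` is a lactone whose four-membered ring holds three carbons and one oxygen. In that ring, C2 carries two methyl groups. C3 is the carbonyl carbon of the lactone, and O5 is its ester oxygen. C7 carries one hydrogen and a para-bromophenyl ring, and it is drawn as a stereocentre with a defined configuration. With C2-C7 and O5-C3 gone, the ring opens into two separate molecules. One is the ketene `C[C:2](C)=[C:3]=O`, dimethylketene, in which C2-C3 rises to a double bond. C3 now has a double bond on each side, one to C2 and one to its oxygen. The other is the aldehyde `[O:5]=[CH:7]c1ccc(Br)cc1`, para-bromobenzaldehyde, in which C7-O5 rises to a double bond. C7 is no longer a stereocentre in this molecule. No bond appears between two atoms that were unconnected in the reactant.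

All energies are electronic energies in the gas phase; the geometries come from B3LYP-D3(BJ)/def2-SVP and stay the same at both levels; by reaction energy is meant the difference between the separate, relaxed molecules of the two sides.

This step's reaction energy is 31.5 kcal/mol at B3LYP-D3(BJ)/def2-SVP and 34.1 kcal/mol at ωB97M-V/def2-TZVP; that is a shift of +2.6 kcal/mol.

In this class, with 167 steps counted, the shift has a median of +1.3 kcal/mol, eight of ten from 0.0 kcal/mol to +1.8 kcal/mol; this step is among those counted and lies over that span.

Given a further step of the class, the estimate of the reaction energy at ωB97M-V/def2-TZVP is the value at B3LYP-D3(BJ)/def2-SVP plus 1.3 kcal/mol, give or take 1.3 kcal/mol (how far the span above reaches from its median); the margin tells how well the one level can stand in for the other in this class, not how accurate either is.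

On this step: 31.5 kcal/mol plus 1.3 kcal/mol gives 32.8 kcal/mol; the value computed at ωB97M-V/def2-TZVP is 34.1 kcal/mol; the difference, 1.3 kcal/mol, is inside the margin; since the margin is the span's longer side, a step beyond the end nearer the median can still lie inside it.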